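Start with what the forecaster had on the desk: the structures, the bonds that change, the level and the medium. Every number of the calculation was hidden from it: energies, lengths, charges. You begin from the same place, so here is the step as drawn: `C/[CH:1]=[S+:5]/[O-:2].CC(=O)O[C:4]1=[CH:8]CCCC1>>CC(=O)O[C@:4]12CCCC[C@H:8]1[C@H:1](C)[S:5][O:2]2`.

As drawn, from left to right, this step is a 1,3-dipolar cycloaddition of a sulfine (a thiocarbonyl oxide) to an alkene.

The group on the reacting carbon of the ring sits under the dipole's middle atom, and the ring that holds the reacting double bond points away from that atom.

Partner A is `C/[CH:1]=[S+:5]/[O-:2]`, which bears C1, O2 and S5, and partner B is `CC(=O)O[C:4]1=[CH:8]CCCC1`, which bears C4 and C8.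

Take the atoms one at a time. On the left, C1 carries the methyl group and is double-bonded to S5, and S5 carries O2 with its negative charge. On the right, C4 bears the acetoxy group and is double-bonded to C8 inside the ring. Two bonds form, C1-C8 and O2-C4, and the C1-S5 and C8-C4 double bonds drop to single bonds.

What would you forecast from this? The forecaster reasoned that the lone pair of the ester oxygen would push density out to C8. It thought that C4 would stabilize positive charge. It judged C1 to be the electrophilic end of the dipole. C8 should then reach toward C1, and O2 should close onto C4. The forecaster expected C1-C8 to be clearly more advanced at the transition state, and it expected O2-C4 to trail, since that bond closes on a substituted carbon. The forecaster argued that the electronic match of the two molecules would outweigh the cost of the methyl and acetoxy groups, and it guessed a figure for the barrier on that reasoning. The forecaster pictured one bond well formed and the other still long, and it concluded that the transition state would be central overall.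

Now open the calculation. How far apart do the reacting atoms stand at the saddle point? Take the carbon-carbon contact, where the optimised structure has C1-C8 at 2.12 Å at the transition state. The forecast of 2.12 Å for C1-C8 came out exactly right, which counts as a hit. Turn to the carbon-oxygen contact, with O2-C4 at 2.33 Å. The forecast of 2.50 Å for O2-C4 came out 0.17 Å too long. For scale, the finished ring has C1-C8 at 1.54 Å at the product end of the path and O2-C4 at 1.39 Å.

Lengths are one ruler, and bond orders are another. Charges are IAO charges and bond orders are Wiberg bond orders in the IAO basis, at B3LYP-D3(BJ)/def2-SVP. Look at the bonds of the dipole and of the alkene, with C1-S5 with a bond order of 1.26 at the transition state, C8-C4 with a bond order of 1.40 and S5-O2 with a bond order of 1.12. The forming bonds stand at C1-C8 with a bond order of 0.46 and O2-C4 with a bond order of 0.23. How far along is each one? C1-C8 has covered 46% of the way to its product bond order, and O2-C4 has covered 22% of the way to its product bond order. On average the two forming bonds stand at 34% of their change in bond order. The blind forecast that the transition state would be central does not hold: the transition state is early.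

And the charge, which way has it moved? Partner B has given up 0.18 e of charge at the transition state, and partner A has taken up 0.18 e of charge at the transition state. Which pair of frontier orbitals stands closer in energy? The gap from the HOMO of partner B to the LUMO of partner A at B3LYP-D3(BJ)/def2-SVP, 4.4 eV, is smaller than the gap from the HOMO of partner A to the LUMO of partner B at B3LYP-D3(BJ)/def2-SVP, 6.5 eV.

That brings you to the energies. Barriers are counted from the separated molecules; unless something else is named they are given in electronic energy, in the gas phase, at ωB97M-V/def2-TZVP//B3LYP-D3(BJ)/def2-SVP. From end to end, the step comes to a reaction energy of -42.7 kcal/mol in electronic energy between the separate, relaxed molecules of the two sides at ωB97M-V/def2-TZVP//B3LYP-D3(BJ)/def2-SVP in the gas phase. What does it take to reach the saddle point? The 18.1 kcal/mol of electronic energy to distort partner A, the 12.8 kcal/mol of electronic energy to distort partner B and the electronic interaction energy of -24.2 kcal/mol between them add up to the barrier of 6.7 kcal/mol in electronic energy above the separated molecules at B3LYP-D3(BJ)/def2-SVP in the gas phase. How high is the barrier across the methods, then? On the geometries optimised at B3LYP-D3(BJ)/def2-SVP, the saddle point's and those of the minima on both sides, the barrier in electronic energy above the separated molecules in the gas phase comes to 6.7 kcal/mol at B3LYP-D3(BJ)/def2-SVP, 20.2 kcal/mol at B3LYP/6-31G(d), 8.1 kcal/mol at B3LYP-D3(BJ)/6-31G(d), 6.4 kcal/mol at PBE0-D3(BJ)/def2-SVP and 19.1 kcal/mol at ωB97M-V/def2-TZVP. The blind forecast of 17.0 kcal/mol for the barrier in electronic energy above the separated molecules at ωB97M-V/def2-TZVP//B3LYP-D3(BJ)/def2-SVP in the gas phase came out 2.1 kcal/mol too low.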